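A: Look at what sits around the reacting atoms in `COC(=O)c1ccc(/[N:2]=[CH:5]/[O:1][C:7](C)=O)cc1>>COC(=O)c1ccc([N:2]([CH:5]=[O:1])[C:7](C)=O)cc1`. N2 carries an aryl ring, and a methyl ester group stands para to N2 on that six-membered ring.

B: And along the chain from N2?

A: N2 is double-bonded to C5. C5 bears one hydrogen and O1, and O1 bears the acetyl group through its carbonyl carbon, C7.

B: So C7 has three neighbours on the left: O1, its carbonyl oxygen and a methyl group. What has become of them on the right?

A: C7 keeps its carbonyl oxygen and its methyl group, but its third neighbour is now N2. The acetyl group has left O1 and stands on the nitrogen.

B: Which bonds does that take?

A: N2-C7 forms and O1-C7 breaks.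

B: That leaves C5 to sort out in the drawing.

A: C5-O1 rises to a double bond and C5-N2 drops to a single bond, so C5 ends as a formyl carbon with its hydrogen still on it.

B: And what does N2 look like on the right?

A: It has three single bonds: to the aryl ring, to C5 and to C7. Two acyl groups, formyl and acetyl, now share that nitrogen.

B: Count the carbonyl groups for me.

A: Two on the left, the ester and the acetyl group; three on the right, with the formyl group added.

B: How far apart are the two atoms that C7 passes between?

A: O1 and N2 are both bonded to C5, so they share one neighbour. The ester group and the aryl ring keep all their bonds as drawn.

B: So C7 is the atom to watch.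

A: Each number in a solvent rests on single points at the gas-phase geometries, in electronic energy at B3LYP-D3(BJ)/def2-SVP, and is set against the gas phase; the barrier is counted from the minimum at the reactant end of the path; up to 0.5 kcal/mol counts as about the same. The calculation gives the transfer of the acetyl group from O1 to N2 a barrier of 18.4 kcal/mol in the gas phase.

B: In the conductor-like model acetonitrile lowers the barrier by 0.6 kcal/mol and toluene lowers it by 0.3 kcal/mol: the second counts as about the same as in the gas phase.

A: In SMD acetonitrile lowers the barrier by 1.1 kcal/mol and toluene lowers it by 1.0 kcal/mol.

B: Between the conductor-like model and SMD the barrier differs most for toluene: by 0.7 kcal/mol, SMD's being the lower.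

A: The charges are IAO charges.

B: The labelled atoms are O1, the oxygen between C5 and C7; N2, the nitrogen on the aryl ring; C5, the carbon between them; and C7, the acetyl carbonyl carbon: N2-C7 forms, O1-C7 breaks, C5-O1 rises to a double bond and C5-N2 drops to a single bond.

A: Signs aside, the labelled atoms bear 0.11 e more charge at the transition state than at the reactant end of the path. Take 100 steps computed alike whose labelled atoms bear over 0.10 e more charge, signs aside, at the transition state: acetonitrile in the conductor-like model lowers the barrier in 62 of them, leaves it about the same in 21 and raises it in 17; this step is among the 62 with the lower barrier; in SMD acetonitrile lowers this step's barrier.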